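`N/[CH:9]=[CH:6]\C[CH:2]=[O:1]`

An amino group sits on C9, one end of a carbon-carbon double bond, and a methylene group stands on C6, the other end, where it carries the aldehyde carbon C2: `N/[CH:9]=[CH:6]\C[CH:2]=[O:1]>>N[C@@H:9]1[O:1][C@@H:2]2C[C@@H:6]21`. The bonds that change in this step: a carbon-carbon bond forms, a carbon-oxygen bond forms, a carbon-carbon double bond becomes a single bond and a carbon-oxygen double bond becomes a single bond; the members of its class, steps that start from one molecule, drawn from a public data set and recomputed here, share this pattern. For the class it counts which bonds change and which of them share an atom, nothing else in the molecule; no member has more than 9 non-hydrogen atoms.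

What is the reactant? It is an open chain of four carbon atoms, with the amino group at one end and the aldehyde group at the other. As drawn, the amino group and the methylene group stand on the same side of the double bond between C9 and C6. Each of C9, C6 and C2 bears one hydrogen, and O1 is bonded to C2 alone.

Which bonds change, and between which atoms? C2-C6 forms, joining the aldehyde carbon to the alkene carbon that bears the methylene group. C9-O1 forms, joining the aldehyde oxygen to the alkene carbon that bears the amino group. C9-C6 drops to a single bond, and C2-O1 drops to a single bond.

What is new in the product? A cyclopropane ring of C2, C6 and the methylene carbon shares the new C2-C6 bond with an oxetane ring of C2, C6, C9 and O1. C9 now bears the amino group, O1, C6 and its hydrogen, and it is a stereocentre as drawn, like C2 and C6.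

Barriers from the minimum at the reactant end of the path, in electronic energy, in the gas phase, on geometries optimised at B3LYP-D3(BJ)/def2-SVP. 62.9 kcal/mol at B3LYP-D3(BJ)/def2-SVP, 60.9 kcal/mol at ωB97M-V/def2-TZVP: this step's barrier moves by -2.0 kcal/mol between the two. That move has a median of -2.7 kcal/mol in its class (118 steps computed alike) and runs from -4.7 kcal/mol to -1.2 kcal/mol in eight of ten: this step lies inside that span. What carries over to a next step computed alike is the barrier at B3LYP-D3(BJ)/def2-SVP plus the class's median, with an allowance of 2.0 kcal/mol, as an estimate of the barrier at ωB97M-V/def2-TZVP: it held in eight of ten or more of these steps. If nothing is added, this step's barrier at B3LYP-D3(BJ)/def2-SVP is 2.0 kcal/mol off the one at ωB97M-V/def2-TZVP; adding the median gives 60.2 kcal/mol and leaves 0.7 kcal/mol: within the allowance. This step belongs to the 118 steps counted.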